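We start with the two molecules on the board, `O=c1o[cH:8][cH:4][cH:6][c:5]1F` and `[CH:1]#[CH:2]`. The ring carries a fluorine on C5, and C5 stands next to the carbonyl carbon. At the other end of the reacting stretch, C8 is bonded to the ring oxygen. The reaction as drawn is `O=c1o[cH:8][cH:4][cH:6][c:5]1F.[CH:1]#[CH:2]>>O=C1O[C@H:8]2[CH:4]=[CH:6][C@:5]1(F)[CH:1]=[CH:2]2`. C5-C1 and C8-C2 form, C6-C4 rises to a double bond, C1-C2 drops from a triple to a double bond, and C5-C6 and C4-C8 drop to single bonds. Now we make one change. A hydroxymethyl group replaces the hydrogen on C1, which gives the partner `OC[C:1]#[CH:2]`. The group sits directly on an atom that gains a bond, and that atom is the one that meets the fluorine-bearing C5.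

The forecaster reasoned that the fluorinated ring would pair best with a somewhat electron-rich partner. It expected the hydroxymethyl group to help only a little on that count. It reasoned that the hydroxyl could swing over to the carbonyl oxygen at the transition state. That contact should stabilise the transition state relative to the separated molecules. The forecaster judged that this help would outweigh the cost of a substituted carbon beside C5. It concluded that the hydroxymethyl member would have the lower barrier, and the forecaster also guessed the size of the gap.

Barriers are counted from the separated molecules; unless something else is named they are given in electronic energy, in the gas phase, at ωB97M-V/def2-TZVP//B3LYP-D3(BJ)/def2-SVP. On the direction of the effect, the blind forecast that the hydroxymethyl member would have the lower barrier holds: the barrier in electronic energy above the separated molecules at ωB97M-V/def2-TZVP//B3LYP-D3(BJ)/def2-SVP in the gas phase for the hydrogen member, 21.3 kcal/mol, is higher than that for the hydroxymethyl member, 19.7 kcal/mol. The blind forecast of 1.5 kcal/mol for the gap by which the hydroxymethyl member would lie below the other, both barriers taken in electronic energy above the separated molecules at ωB97M-V/def2-TZVP//B3LYP-D3(BJ)/def2-SVP in the gas phase, came out 0.1 kcal/mol too small, which counts as a hit. Setting the two members side by side, the barrier in electronic energy above the separated molecules at ωB97M-V/def2-TZVP//B3LYP-D3(BJ)/def2-SVP in the gas phase of the hydroxymethyl member lies 1.6 kcal/mol below that of the hydrogen member.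

Now we look at the two transition states. Bond orders are Wiberg bond orders in the IAO basis, at B3LYP-D3(BJ)/def2-SVP. In the calculation, the transition state is early in both members. We turn to C5-C1, where the group stands, and then to C8-C2. The two members are about the same in the mean share of their change in bond order that the two forming bonds have made, the share of its change in bond order that C5-C1 has made and the share of its change in bond order that C8-C2 has made, all at the transition state. For the hydrogen member, at the transition state of the hydrogen member, C8-C2 and C5-C1 are about equally far along. We ask next how evenly the two new bonds change. Computed for each member, the synchronicity at the transition state of the hydrogen member, 0.93, is larger than that at the transition state of the hydroxymethyl member, 0.81.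

Where does the step end? Each member ends in a bicyclic lactone, `O=C1O[C@H]2C=C[C@]1(F)C=C2` and `O=C1O[C@H]2C=C[C@]1(F)C(CO)=C2`. Between the two sides, the reaction energy in electronic energy between the separate, relaxed molecules of the two sides at ωB97M-V/def2-TZVP//B3LYP-D3(BJ)/def2-SVP in the gas phase for the hydrogen member, -40.9 kcal/mol, is higher than that for the hydroxymethyl member, -42.6 kcal/mol. We close with a second pair of barriers, where the barrier in electronic energy above the separated molecules at B3LYP-D3(BJ)/def2-SVP in the gas phase for the hydrogen member, 17.4 kcal/mol, is higher than that for the hydroxymethyl member, 14.9 kcal/mol.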